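`COC(=O)O[C:6](=[CH2:1])[CH2:7][O:5][C:8]#[N:4]>>COC(=O)O[C:6]([CH2:1][N:4]=[C:8]=[O:5])=[CH2:7]`

`CC(C)(C)[C:6](=[CH2:1])[CH2:7][O:5][C:8]#[N:4]>>CC(C)(C)[C:6]([CH2:1][N:4]=[C:8]=[O:5])=[CH2:7]`

Each of the two reactions drawn here, read from left to right, is a [3,3]-sigmatropic rearrangement of an allylic cyanate or thiocyanate to an isocyanate or isothiocyanate.

The methoxycarbonyloxy member and the tert-butyl member share one reacting skeleton. C1 is a terminal methylene, doubly bonded to C6; C6 is singly bonded to the methylene C7; C7 carries O5, and O5 carries the cyano group, with C8 triply bonded to N4. Each reactant is an allylic cyanate. In both reactions the bond N4-C1 forms and the bond O5-C7 breaks in the same step, and the reacting atoms C1, C6, C7, O5, C8 and N4 form a ring of six atoms at the transition state. As drawn, C8-O5 rises to a double bond, C7-C6 rises to a double bond, C6-C1 drops to a single bond, and N4-C8 passes from a triple to a double bond. The one group that is changed sits on C6: the methoxycarbonyloxy group, joined through an oxygen atom, in the one member, and the tert-butyl group, joined through its central carbon, in the other. No bond to C6 forms or breaks; C6 stands next to C1, the carbon of the new bond, and next to C7, the carbon of the broken one. Each product is an allylic isocyanate, with N4 on C1, N4 doubly bonded to C8, C8 doubly bonded to O5, and C7 as the new terminal methylene on C6.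

One set of geometries, from B3LYP-D3(BJ)/def2-SVP, serves both levels; no lower barrier is named where the two lie within 1.0 kcal/mol; the kind of energy and the medium stay the same throughout: electronic energy, in the gas phase; both members' barriers are counted from the reactant at its lowest located minimum.

The methoxycarbonyloxy member comes to a barrier of 24.9 kcal/mol at M06-2X/def2-TZVP, the tert-butyl member to one of 21.7 kcal/mol; the gap is 3.2 kcal/mol, and the lower barrier is the tert-butyl member's.

For the methoxycarbonyloxy member the barrier at ωB97M-V/def2-TZVP is 22.0 kcal/mol, for the tert-butyl member it is 19.1 kcal/mol: the tert-butyl member has the lower one, by 2.9 kcal/mol.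

From M06-2X/def2-TZVP to ωB97M-V/def2-TZVP the methoxycarbonyloxy member's barrier moves by -2.9 kcal/mol and the tert-butyl member's by -2.6 kcal/mol; with its sign, as the tert-butyl member's barrier less the methoxycarbonyloxy member's, the gap reads -3.2 kcal/mol and then -2.9 kcal/mol: a move of 0.3 kcal/mol.

With 206 pairs of 148 reactions of this class counted, 2.4 kcal/mol is the median size of a barrier's move and 0.2 kcal/mol that of a gap's; eight of ten gaps move by 0.3 kcal/mol or less; where the gap is called at M06-2X/def2-TZVP, in 139 pairs, the order holds at ωB97M-V/def2-TZVP in 134, turns in none and is too close to call in 5; this pair is among those counted.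

If a further pair of this class is in question, the gap at M06-2X/def2-TZVP stands for the gap at ωB97M-V/def2-TZVP, give or take 0.3 kcal/mol in eight cases of ten; a barrier by itself moves by 2.4 kcal/mol in the median, at least twice as far as a gap (0.2 kcal/mol); the 0.3 kcal/mol comes from the spread of the gaps' moves and holds nothing of the error of either level.

This pair's gap moves by 0.3 kcal/mol, within the 0.3 kcal/mol that eight of ten keep; the pair's order holds: the tert-butyl member has the lower barrier at M06-2X/def2-TZVP and at ωB97M-V/def2-TZVP.

How often such an estimate holds was counted on some computed cases of the class; for further cases it may hold less often.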